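The reactant `N#C[C@@H:9]1[NH:4][CH2:5]1` is a three-membered ring made of C9, N4 and C5. C9 bears a cyano group and the hydrogen H9, N4 bears one hydrogen, and C5 is a methylene carbon. In the product `[N-]=C=[C+:9][NH:4][CH3:5]` the ring is open: C5 has become a methyl group on N4, and C9 is drawn with a positive formal charge between N4 and a cumulated carbon-nitrogen unit whose terminal nitrogen is drawn negative. Setting the two drawings side by side, C9-C5 breaks, C9-H9 breaks and C5-H9 forms, so H9 changes from one ring carbon to its neighbour while N4 keeps both of its carbon partners.

From the structures the forecaster reasoned that H9 shifts as a hydride onto a carbanion-like C5 while C9 becomes electron poor, a mistaken picture in that a carbanion-like carbon would take H9 as a proton, not as a hydride. It reasoned that the charge-separated product and the poorly stabilised receiving carbon should put the barrier above typical pericyclic values. The forecaster argued that the lone pair on N4 could only stabilise the charge developing on C9 once the ring carbon-carbon bond had opened, so this bond should be essentially broken at the transition state. The new bond to hydrogen was expected to be well short of a normal carbon-hydrogen bond there. The forecaster concluded that the carbon-carbon cleavage would be further along than the formation of the new bond to H9.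

The saddle point and the energies at ωB97X-D3/def2-TZVP are those of the data set of Grambow, Pattanaik and Green: electronic energies with zero-point energy in the gas phase, each side as the set optimised it. The set checked that the motion of the imaginary mode fits the bonds that change and reports no path followed down from the saddle point. Bond orders (Wiberg, IAO basis) and IAO charges are ours, at B3LYP-D3(BJ)/def2-SVP on the set's geometries, as is any energy named at that level.

The three reacting atoms C9, C5 and H9 form a ring of three atoms at the saddle point, and the optimised geometry has C5-H9 at 1.18 Å and C9-H9 at 1.48 Å and C9-C5 at 1.84 Å at the transition state. For reference, the ring bond shows a C9-C5 distance of 1.48 Å in the reactant, and the new bond shows a C5-H9 distance of 1.09 Å in the product. On the ring bond: the blind forecast of 2.20 Å for C9-C5 at the transition state came out 0.36 Å too long. The forecast of 1.35 Å for C5-H9 came out 0.17 Å too long. How far has each bond come in bond order? For the two bonds to hydrogen, C9-H9 has made 71% of its change in bond order, and C5-H9 has made 66% of its change in bond order. By the calculation's own criterion, at the transition state, C9-H9 and C5-H9 are about equally far along. For the ring bond, C9-C5 has made 58% of its change in bond order at the transition state. As to ring opening against hydrogen arrival, the blind forecast that C9-C5 would be further along than C5-H9 at the transition state has the numbers leaning against it: they put C5-H9 ahead, though not by enough on every measure for a firm call. On average the three forming and breaking bonds stand at 65% of their change in bond order at the transition state, and the saddle point is late.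

How high is the saddle point? The calculation finds a barrier above the reactant that comes to 73.7 kcal/mol. Concerning this height, the blind forecast of 58.0 kcal/mol for the barrier came out 15.7 kcal/mol too low. The two sides are separated by a 17.8 kcal/mol reaction energy. The way back has a reverse barrier of 55.9 kcal/mol above the product.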